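The bonds to make and break can be read from this drawing: `CC[S+:7]([CH2:9][CH3:3])[CH-:2]c1cccc(C#N)c1>>[CH2:3]=[CH2:9].CC[S:7][CH2:2]c1cccc(C#N)c1`. The step drawn here, read from left to right, is an alpha',beta elimination of a free sulfonium ylide over five centres, the ylide carbon taking the beta hydrogen, giving an alkene and a sulfide.

C2-H3 is the one bond to make; C3-H3 and C9-S7 are the two to break. H3 passes from C3 to C2, and C9 parts from S7. C3-C9, a single bond on the left, rises to a double bond on the right.

On the left stands one molecule, the ylide. S7 carries a formal plus charge and three carbons: C2, C9 and the carbon of an unlabelled ethyl group. C2 carries the formal minus charge, one hydrogen and a benzene ring, and that ring has a cyano group meta to C2. C9 is a methylene carbon joined to S7 and C3. C3 is a methyl carbon, with H3 as one of its three hydrogens.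

On the right stand two neutral molecules. One is ethene, made up of C3 and C9, each with two hydrogens. The other is the sulfide, in which S7 has two carbons, C2 and the ethyl carbon. C2 in it is a methylene carbon, with H3 as one of its two hydrogens, bonded to S7 and the ring.

The comparison is of electronic energies in the gas phase; both levels are run on one set of geometries, from B3LYP-D3(BJ)/def2-SVP; a reaction energy is the difference between the separate, relaxed molecules of the two sides. From B3LYP-D3(BJ)/def2-SVP to B3LYP-D3(BJ)/def2-TZVP this step's reaction energy goes from -17.6 kcal/mol to -16.5 kcal/mol; that is a shift of +1.1 kcal/mol. Over 62 counted steps of this class, shifts run from +0.6 kcal/mol to +2.6 kcal/mol in eight cases of ten, with a median of +1.6 kcal/mol; this step, not one of those counted, lies inside that span. For a further step in this class, the estimate of the reaction energy at B3LYP-D3(BJ)/def2-TZVP is the value at B3LYP-D3(BJ)/def2-SVP plus 1.6 kcal/mol, allowing 1.0 kcal/mol, that span's farthest reach from its median; it is the shift's spread that the margin measures: how near either level comes to the true value is another matter; 1.0 kcal/mol of margin on a median of 1.6 kcal/mol is more than half: what carries to a further step is the direction of the shift more than its size. For this step the rule yields -17.6 kcal/mol plus 1.6 kcal/mol, that is -16.0 kcal/mol, against -16.5 kcal/mol at B3LYP-D3(BJ)/def2-TZVP; the two values lie 0.5 kcal/mol apart, inside the margin; taken over unchanged, the value at B3LYP-D3(BJ)/def2-SVP would lie 1.1 kcal/mol from the one at B3LYP-D3(BJ)/def2-TZVP.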